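The forecaster thought at once of a shift of a carbon group from nitrogen to oxygen within an amine oxide. The reactant is `CC[N+:2](C)([O-:3])[CH2:6]N` and the product is `CC[N:2](C)[O:3][CH2:6]N`. As drawn, N2 bears a formal positive charge and O3 a formal negative one in the reactant, and both atoms are neutral in the product. C6 is a methylene carbon that carries an amino group. Two bonds change: C6-N2 breaks and C6-O3 forms. N2 and O3 are bonded to each other on both sides, so the three reacting atoms make a three-membered ring at the saddle point.

The forecaster reasoned that the amino group on the migrating carbon would be the decisive feature. It reasoned that positive charge would build up on the carbon as its bond to the ring nitrogen stretched, and that the lone pair of the neighbouring amino nitrogen would spread into that charge. To the forecaster the negatively charged oxygen was the natural partner for such a carbon. It pictured the transition state as a tight contact of two oppositely charged fragments, and it expected this to give a barrier below what the shift of a plain alkyl group would need. The forecaster argued that a carbon moving between two directly bonded atoms should have two partial bonds of much the same length. It expected the breaking bond to be somewhat the longer of the two, since it thought the release of energy would push the saddle point toward the reactant side, but this reasoning was mistaken: such a push would make the breaking bond shorter and the forming bond longer. The overall look of the transition state was expected to be central.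

The RGD1 data set reports no path followed from this saddle point at a DFT level; it assigned the saddle point to this reaction with a trained classifier. The saddle point and the energies are the set's: electronic energies at B3LYP-D3/TZVP in the gas phase, each side as the set optimised it. Ours, at B3LYP-D3(BJ)/def2-SVP on the set's geometries, are the bond orders (Wiberg, IAO basis) and the IAO charges.

For the geometry of the three-membered ring the calculation gives 2.20 Å for C6-O3 and 2.22 Å for C6-N2 at the transition state. The bond orders there show C6-O3 with a bond order of 0.24 and C6-N2 with a bond order of 0.21. On how each bond stands between its two sides: C6-O3 stands at 19% of its change in bond order, and C6-N2 stands at 75% of its change in bond order. On the pair as a whole: the two forming and breaking bonds have made 47% of their change in bond order on average. The charges speak to the picture of charged fragments, and the calculation gives 0.05 e on C6, -0.70 e on O3 and -0.06 e on N2.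

Now the energies. The calculation gives a barrier of 46.6 kcal/mol above the reactant. For the step as a whole it gives a reaction energy of -13.1 kcal/mol. For the way back it gives a 59.7 kcal/mol reverse barrier above the product.

That leaves the verdicts, item by item. On the forming bond: the blind forecast of 2.00 Å for C6-O3 at the transition state was 0.20 Å too short. On the breaking bond: the forecast of 2.05 Å for C6-N2 was 0.17 Å too short. On the look of the saddle point: the blind forecast that the transition state would be central holds: the saddle point is central. On the height of the climb: the blind forecast of 29.0 kcal/mol for the barrier was 17.6 kcal/mol too low.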